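`C=CC[N+:7](=[CH2:3])[O-:9].CS[C:4]#[C:1]C`

What can be read off the drawings before any number is allowed in? Both reactions start from `C=CC[N+:7](=[CH2:3])[O-:9]`, whose chain C3, N7, O9 carries an allyl group on N7. Its partner is an alkyne with a methyl group on C1. Two bonds form, C3-C4 and O9-C1, and the reacting atoms make a ring of five atoms at the transition state. The one change sits on C4, an atom at which a new bond forms. One member, `C[C:1]#[C:4]SC`, has the methylthio group there, and the other, `CC#CC(F)(F)F`, has the trifluoromethyl group.

What should such a change do, judged from the structures alone? The forecaster assumed that the reactivity here would hang mainly on the height of the alkyne's empty orbital. The forecaster reasoned that the trifluoromethyl group would pull density out of the triple bond and lower that orbital. The methylthio group was expected to push lone-pair density into the triple bond and raise it. The forecaster argued that a methylthio group on C4 should also steer C3 toward C1 and add a penalty to this path. The forecaster concluded that the trifluoromethyl member would have the lower barrier and that a clear gap would separate the two members.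

Energies are given in electronic energy at ωB97M-V/def2-TZVP//B3LYP-D3(BJ)/def2-SVP in the gas phase, unless something else is named, and a barrier is counted from the complex of the two partners. On the order of the two members: the blind forecast that the trifluoromethyl member would have the lower barrier holds: the barrier in electronic energy above the complex of the two partners at ωB97M-V/def2-TZVP//B3LYP-D3(BJ)/def2-SVP in the gas phase for the trifluoromethyl member, 13.7 kcal/mol, is lower than that for the methylthio member, 16.2 kcal/mol. The blind forecast of 4.0 kcal/mol for the gap by which the trifluoromethyl member would lie below the other, both barriers taken in electronic energy above the complex of the two partners at ωB97M-V/def2-TZVP//B3LYP-D3(BJ)/def2-SVP in the gas phase, came out 1.5 kcal/mol too large, which counts as a hit. In the calculation, the barrier in electronic energy above the complex of the two partners at ωB97M-V/def2-TZVP//B3LYP-D3(BJ)/def2-SVP in the gas phase of the methylthio member lies 2.5 kcal/mol above that of the trifluoromethyl member.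

What of the level used for the geometries? There the methylthio member has a barrier of 13.3 kcal/mol in electronic energy above the complex of the two partners at B3LYP-D3(BJ)/def2-SVP in the gas phase for the methylthio member. The trifluoromethyl member has a barrier of 12.4 kcal/mol in electronic energy above the complex of the two partners at B3LYP-D3(BJ)/def2-SVP in the gas phase for the trifluoromethyl member.

A barrier alone says nothing about the structure at its top, so the saddle points have to be examined. The questions now concern bond orders and charges, and the charges are IAO charges and the bond orders are of Wiberg's kind, in the IAO basis, at B3LYP-D3(BJ)/def2-SVP. Where on the path do the saddle points stand? The transition state is early in both members. The group sits on C4, the atom at which C3-C4 forms, and O9-C1 forms at the other alkyne carbon. Does one of these two bonds run in front of the other? At the transition state of the methylthio member, C3-C4 and O9-C1 are about equally far along. Across the two members, the two members are about the same in the mean share of their change in bond order that the two forming bonds have made, the charge on C3, the charge on O9 and the synchronicity, all at the transition state.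

What remains to be asked about the two alkyne carbons? C4 bears the group itself, and the charge on C4 at the transition state of the methylthio member, -0.29 e, is more negative than that at the transition state of the trifluoromethyl member, -0.18 e. On the carbon that bears the methyl group, the charge on C1 at the transition state of the methylthio member, 0.01 e, is more negative than that at the transition state of the trifluoromethyl member, 0.08 e.

And where does the step end? Each drawn product, `C=CC[N:7]1[CH2:3][C:4](SC)=[C:1](C)[O:9]1` and `C=CC[N:7]1[CH2:3][C:4](C(F)(F)F)=[C:1](C)[O:9]1`, is a five-membered ring of N7, C3, C4, C1 and O9, with a double bond joining C4 and C1. For these two end points, the reaction energy in electronic energy between the minima at the two ends of the path at ωB97M-V/def2-TZVP//B3LYP-D3(BJ)/def2-SVP in the gas phase for the trifluoromethyl member, -51.6 kcal/mol, is lower than that for the methylthio member, -47.2 kcal/mol.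

Does the charge on C1 at the transition state go along with the barrier here?

In this pair the lower barrier in electronic energy above the complex of the two partners at ωB97M-V/def2-TZVP//B3LYP-D3(BJ)/def2-SVP in the gas phase goes with the more positive charge on C1 at the transition state.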